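How high is the barrier when a neutral copper amide meets a nitro-substituted bromopyridine? The step is drawn here: `CCc1c(C)n[c:1]([Br:2])c([N+](=O)[O-])c1Sc1cc(C)cc(C)c1.[Cu:4]<-1(<-[n]2ccccc2-c2[n]1cccc2)[N:3]1CCCC1=O>>[Cu:4]<-1([Br:2])([N:3]2C(CCC2)=O)([c:1]2nc(C)c(CC)c(Sc3cc(C)cc(c3)C)c2[N+](=O)[O-])<-[n]2ccccc2-c2[n]1cccc2`. As drawn, the step is an oxidative addition of an aryl halide to a neutral copper complex. In the aryl halide, Br2 sits on C1 of a pyridine ring, and C1 is bonded to the ring nitrogen and to the carbon that bears the nitro group. The same ring carries a methyl group, an ethyl group and a dimethylphenylthio group. The origin of the coordinates and energies is a neural network potential, OrbMol v2. At the start Cu4 holds bipyridine and a deprotonated pyrrolidinone. By the drawing, Cu4-C1 and Cu4-Br2 form, and C1-Br2 breaks. The two drawn molecules form a single complex at the start, and the aryl halide is not yet bound to Cu4 at the start, and its approach is part of the climb.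

The forecaster had the structures, the type of step, the method and a remark on the start, but no number. The forecaster judged Cu4 an electron-rich, fairly nucleophilic centre, pushed on by the two pyridine nitrogens and the anionic N3, yet it reasoned that copper holds its filled d shell tightly and pays heavily to reach the final form. It reasoned that the arene helped considerably, with C1 strongly electrophilic beside the ring nitrogen and the nitro group, and with a low-lying carbon-bromine antibonding orbital. It expected a polar, three-centre top of the barrier with the flavour of a nucleophilic substitution, charge flowing from Cu4 into the ring and Br2 departing with negative charge. It judged the thioaryl group too remote to matter much, while allowing the nitro group some steric strain beside C1. It reasoned that stacking and dispersion stabilised the starting form, which raised the climb counted from there, and that nothing around the complex helped the charge separation. It expected a mildly uphill step, the strong Cu4-C1 bond to an electron-poor aryl group offsetting much of the cost of a crowded final form with poorly stabilised copper. From that uphill step it inferred a fairly late top of the barrier, with Cu4-C1 only slightly longer than in the final form and C1-Br2 clearly stretched.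

The complex was computed as a singlet throughout. OrbMol v2 was fitted to ωB97M-V/def2-TZVPD, and a small network trained at that level on like steps corrected its electronic energies. Zero-point energy is left out of the electronic energies. The zero is the starting minimum, in gas-phase electronic energy. The calculation yields an activation barrier of 21.8 kcal/mol. Only one starting conformer and arrangement of the partners was followed. The second minimum sits 17.2 kcal/mol above the first, leaving a return barrier of 4.6 kcal/mol.

The geometry follows the bonds in turn. At the top of the barrier C1-Br2 reads 2.22 Å; it is 1.89 Å in the starting form and 2.80 Å in the final form. Cu4-C1 is 2.03 Å at the top of the barrier and 1.88 Å in the final form. At the top of the barrier Cu4-Br2 is 2.39 Å, in the final form 2.31 Å. The angle C1-Cu4-Br2 is 60° at the top of the barrier and 83° in the final form, and the angle N3-Cu4-C1 is 98° at the top of the barrier and 89° in the final form. Cu4-N3 is 1.97 Å at the top of the barrier and 1.93 Å in the final form. Just this one step of the cycle was calculated.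

The energies come first in the verdict, the distances after. For the barrier the forecast stood at 23.0 kcal/mol, 1.2 kcal/mol too high. The guess for end minus start, 6.0 kcal/mol, proved 11.2 kcal/mol too low. For Cu4-C1 at the transition state the forecast came to 2.00 Å, 0.03 Å too short, and the forecast of 2.22 Å for C1-Br2 in the transition structure met the computed value. One nitrogen of the chelating ligand is held only loosely by copper once this step has ended.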